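`F[B-:5](F)([CH2:1][CH:8]=[CH2:9])[N+:6](Cc1ccco1)=[CH2:3]>>F[B:5](F)[N:6](Cc1ccco1)[CH2:3][CH2:9][CH:8]=[CH2:1]`

`CCOC(=O)C[N+:6]([B-:5](F)(F)[CH2:1][CH:8]=[CH2:9])=[CH2:3]>>CCOC(=O)C[N:6]([B:5](F)F)[CH2:3][CH2:9][CH:8]=[CH2:1]`

Taken from left to right as drawn, each of the two reactions is a transfer of the allyl group from boron to the imine carbon within the adduct of an allylborane with an imine, over a ring of six, giving an aminoborane.

The 2-furyl member and the ethoxycarbonyl member are built around the same six atoms: B5, N6, C3, C1, C8 and C9. On the left-hand side of each, B5 carries two fluorines and an allyl chain, held through C1, with its double bond between C8 and C9. B5 is also bonded to N6, and N6 is double-bonded to the methylene carbon C3. B5 bears a formal negative charge and N6 a formal positive one. On the right-hand side of each stands a neutral molecule, in which C3 carries the chain and C1 is now a methylene end. The new bond is C9-C3, which forms, and C1-B5 breaks. N6-C3 drops to a single bond, C9-C8 drops to a single bond, and C8-C1 rises to a double bond. The formal charges on B5 and N6 are gone. The changed group hangs on the unlabelled methylene carbon attached to N6: a 2-furyl ring in the 2-furyl member, an ethoxycarbonyl group in the ethoxycarbonyl member. That methylene carbon stands between the group and N6 on both sides of each reaction, so the group stands on no atom whose bonds change, and next to none.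

Lower means more negative or less positive, and a lower member is named only where the two differ by more than 1.0 kcal/mol; the same structures, those optimised at B3LYP-D3(BJ)/def2-SVP, are used at both levels; only the level changes; the reaction energies stay electronic and in the gas phase; a reaction energy is, for both members, the difference between the reactant and the product, each at its lowest located minimum, left-hand side subtracted from right-hand side.

The 2-furyl member's reaction energy at B3LYP-D3(BJ)/def2-SVP amounts to -24.4 kcal/mol, the ethoxycarbonyl member's to -26.0 kcal/mol; the difference comes to 1.6 kcal/mol, and the lower value belongs to the ethoxycarbonyl member.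

At B3LYP-D3(BJ)/def2-TZVP the reaction energy of the 2-furyl member is -23.6 kcal/mol and that of the ethoxycarbonyl member -25.1 kcal/mol; the ethoxycarbonyl member's reaction energy is the lower of the two, by 1.5 kcal/mol.

The difference, the ethoxycarbonyl member's reaction energy less the 2-furyl member's, is itself a reaction energy: that of a formal exchange, the ethoxycarbonyl member's reaction run forwards and the 2-furyl member's run backwards.

As the level changes, the 2-furyl member's reaction energy shifts by +0.8 kcal/mol, the ethoxycarbonyl member's by +0.9 kcal/mol; the difference between the two changes by 0.1 kcal/mol, from -1.6 kcal/mol to -1.5 kcal/mol.

From 134 reactions of this class 182 pairs were formed and counted: 0.4 kcal/mol is the median size of a difference's change, 0.9 kcal/mol that of a reaction energy's shift; in eight pairs out of ten the change is 0.8 kcal/mol or less; of 102 pairs with a lower member at B3LYP-D3(BJ)/def2-SVP, that member is still the lower at B3LYP-D3(BJ)/def2-TZVP in 90, the other one in none, and the call is too close in 12; this pair is one of the pairs counted for the class.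

If a further pair from the class is to be judged, estimate the difference at B3LYP-D3(BJ)/def2-TZVP by the one at B3LYP-D3(BJ)/def2-SVP; eight times out of ten the two lie within 0.8 kcal/mol; of the 102 ranked pairs the ranking survives in 90; a difference changes by 0.4 kcal/mol in the median, a reaction energy on its own shifts by 0.9 kcal/mol: at least twice as much; the counts compare one setting with the other and give no verdict on either level.

This pair: a change of 0.1 kcal/mol in the difference, within the 0.8 kcal/mol that covers eight pairs in ten; and the ethoxycarbonyl member keeps the lower reaction energy from B3LYP-D3(BJ)/def2-SVP to B3LYP-D3(BJ)/def2-TZVP.

How often such an estimate holds was counted on some computed cases of the class; for further cases it may hold less often.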